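On the left of `O=C1CC/[N+:2](=[CH:8]\c2ccccc2)[N-:5]1.C[CH:1]=[O:4]>>C[C@@H:1]1[C@@H:8](c2ccccc2)[N:2]2CCC(=O)[N:5]2[O:4]1`, a phenyl group sits on C8, and C8 is joined by a double bond to N2, which carries the positive charge. N2 is bonded to N5, which carries the negative charge, and N5 stands next to a carbonyl carbon. Those two nitrogens, the carbonyl carbon and two methylene groups make up a five-membered ring. On the other molecule, a methyl group sits on C1, and C1 is joined by a double bond to O4.

What has to change between the two sides? Two bonds form, C8-C1 and N5-O4. C8-N2 drops to a single bond, and C1-O4 drops to a single bond. The new five-membered ring of the product holds C1, C8, N2, N5 and O4, and it shares N2 and N5 with the old ring. The step drawn here, read from left to right, is a 1,3-dipolar cycloaddition of an azomethine imine to a carbonyl group. This way round is one of two ways in which these two partners could add; calculation alone does not settle which way such partners take in an experiment.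

What shape does the saddle point of this step have? It is exo, with the methyl group on C1 pointing away from N2.

Where do its geometries come from? The saddle point and the minima on both sides were optimised at B3LYP-D3(BJ)/def2-SVP, and every other level here is a single point on those geometries.

How high is the barrier at each level? For the energies, here the level is B3LYP-D3(BJ)/def2-SVP in the gas phase, energies are told in electronic energy and a barrier is measured from the separated molecules, save where something else is named. The geometry's own level yields a barrier of 20.6 kcal/mol in electronic energy above the separated molecules at B3LYP-D3(BJ)/def2-SVP in the gas phase. The first single point comes out with a barrier of 25.5 kcal/mol in electronic energy above the separated molecules at B3LYP-D3(BJ)/def2-TZVP//B3LYP-D3(BJ)/def2-SVP in the gas phase. The next one has a barrier of 19.4 kcal/mol in electronic energy above the separated molecules at M06-2X/6-31G(d)//B3LYP-D3(BJ)/def2-SVP in the gas phase. The remaining one stands at a barrier of 24.8 kcal/mol in electronic energy above the separated molecules at M06-2X/def2-TZVP//B3LYP-D3(BJ)/def2-SVP in the gas phase.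

What do the same levels say of the two ends of the reaction? The geometry's own level yields a reaction energy of 12.0 kcal/mol in electronic energy between the separate, relaxed molecules of the two sides at B3LYP-D3(BJ)/def2-SVP in the gas phase. The first single point comes out with a reaction energy of 19.4 kcal/mol in electronic energy between the separate, relaxed molecules of the two sides at B3LYP-D3(BJ)/def2-TZVP//B3LYP-D3(BJ)/def2-SVP in the gas phase. Then come a reaction energy of 2.5 kcal/mol in electronic energy between the separate, relaxed molecules of the two sides at M06-2X/6-31G(d)//B3LYP-D3(BJ)/def2-SVP in the gas phase and a reaction energy of 8.8 kcal/mol in electronic energy between the separate, relaxed molecules of the two sides at M06-2X/def2-TZVP//B3LYP-D3(BJ)/def2-SVP in the gas phase.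

How far does each single-point barrier lie from the one at the level of the geometry? Taking the levels in the same order, with B3LYP-D3(BJ)/def2-SVP as the reference, B3LYP-D3(BJ)/def2-TZVP//B3LYP-D3(BJ)/def2-SVP gives a barrier, counted from the separated molecules, that is 4.9 kcal/mol higher, in electronic energy in the gas phase. For the next level, with B3LYP-D3(BJ)/def2-SVP as the reference, M06-2X/6-31G(d)//B3LYP-D3(BJ)/def2-SVP gives a barrier, counted from the separated molecules, that is 1.2 kcal/mol lower, in electronic energy in the gas phase. For the remaining one, with B3LYP-D3(BJ)/def2-SVP as the reference, M06-2X/def2-TZVP//B3LYP-D3(BJ)/def2-SVP gives a barrier, counted from the separated molecules, that is 4.2 kcal/mol higher, in electronic energy in the gas phase.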